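I begin with the drawing: `CO[c:5]1[cH:10][cH:4][cH:3]c(=O)[o:2]1.CO[C:9]#[CH:6]>>CO[C@@:5]12[CH:10]=[CH:4][C@@H:3](C(=O)[O:2]1)[C:9](OC)=[CH:6]2`. The forecaster thought of the six-membered ring as the four-carbon unit of the step, with C3 and C5 as its ends. It reasoned that the alkyne would bring C9 and C6 as the two-carbon unit.

The step drawn here, read from left to right, is a Diels-Alder reaction of a 2-pyrone with an alkyne. Partner A is `CO[c:5]1[cH:10][cH:4][cH:3]c(=O)[o:2]1`, which bears O2, C3, C4, C5 and C10, and partner B is `[CH:6]#[C:9]OC`, which bears C6 and C9.

I read the structures before going on. Two bonds form, C3-C9 and C5-C6. C5 carries a methoxy group and the ring oxygen O2. C3 stands next to the carbonyl carbon. C9 carries the second methoxy group, and C6 carries the hydrogen of the alkyne. The carbonyl carbon stays joined to O2 and to C3, so a lactone bridge remains in the product. In the product C4 and C10 are joined by a double bond, and C9 and C6 by another.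

Now the forecaster's line on the two distances. The forecaster reasoned that the methoxy group on C5 would donate into the ring through C10 and C4. It reasoned that this relay would make C3 the most nucleophilic carbon of the unit. The forecaster expected the methoxy group on C9 to push density toward C6 and to leave C9 the electrophilic end. It argued that C3 and C9 would pair as the leading contact, so C3-C9 should be the shorter distance. The forecaster thought that C5-C6 would lag because C5 already bears the ring oxygen and a methoxy group. It expected C5-C6 to be the longer one.

Now its line on the height. The forecaster judged the alkyne a poor partner because its short, stiff pi bond would have to bend. It reasoned that the ring would have to give up delocalization. It reasoned that neither partner would bring a strong donor-acceptor match. The forecaster inferred its number for the barrier from those points. The forecaster pictured the transition state as central.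

I turn to the calculation. I settle the shape of the path before anything else. The path has a single stage.

Take the pair at C3 and C9. The optimised saddle point has C3-C9 at 2.20 Å at the transition state. The forecast of 2.15 Å for C3-C9 came out 0.05 Å too short, which counts as a hit.

Now the pair at C5 and C6, where the calculation has C5-C6 at 2.24 Å. The forecast of 2.45 Å for C5-C6 came out 0.21 Å too long.

I set the two distances side by side. C3-C9 at the transition state, 2.20 Å, is shorter than C5-C6, 2.24 Å. I need a yardstick for them, so I go to the adduct. There I read C3-C9 at 1.52 Å at the product end of the path and C5-C6 at 1.52 Å.

Distances give me no measure of bonding, so I switch to bond orders. The charges are IAO charges and the bond orders are of Wiberg's kind, in the IAO basis, at B3LYP-D3(BJ)/def2-SVP. The two new contacts come in with a bond order of 0.31 for C3-C9 at the transition state and a bond order of 0.30 for C5-C6. Around the ring I find a bond order of 1.50 for C4-C10, a bond order of 1.35 for C3-C4 and a bond order of 1.26 for C10-C5. At the ring oxygen and across the alkyne I find a bond order of 1.07 for C5-O2 and a bond order of 2.34 for C9-C6.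

How far have the two new bonds come? C3-C9 stands at 32% of its change in bond order, and C5-C6 stands at 31% of its change in bond order. On average the two forming bonds stand at 31% of their change in bond order. C3-C9 and C5-C6 are about equally far along at the transition state.

Now the look of the transition state. The blind forecast that the transition state would be central does not hold: this is an early transition state.

Energy remains, and I fix the convention for it. The level is ωB97X-D/def2-SVP//B3LYP-D3(BJ)/def2-SVP in the gas phase and the energies are given in electronic energy, unless something else is named; a barrier is counted from the complex of the two partners.

I start with the frontier orbitals. For partner A I read the HOMO of partner A at -6.0 eV at B3LYP-D3(BJ)/def2-SVP and the LUMO of partner A at -1.4 eV at B3LYP-D3(BJ)/def2-SVP. For partner B I read the HOMO of partner B at -6.6 eV at B3LYP-D3(BJ)/def2-SVP and the LUMO of partner B at 1.3 eV at B3LYP-D3(BJ)/def2-SVP. Pairing them across offers two gaps. The gap from the HOMO of partner B to the LUMO of partner A at B3LYP-D3(BJ)/def2-SVP, 5.2 eV, is smaller than the gap from the HOMO of partner A to the LUMO of partner B at B3LYP-D3(BJ)/def2-SVP, 7.4 eV.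

Next I pull the saddle point apart into its two distorted partners and their contact. The electronic distortion energy of partner A at B3LYP-D3(BJ)/def2-SVP in the gas phase, 19.5 kcal/mol, is larger than that of partner B, 15.6 kcal/mol. The 19.5 kcal/mol of electronic energy to distort partner A, the 15.6 kcal/mol of electronic energy to distort partner B and the electronic interaction energy of -16.2 kcal/mol between them add up to the barrier of 18.9 kcal/mol in electronic energy above the separated molecules at B3LYP-D3(BJ)/def2-SVP in the gas phase.

I note the far end of the path, where the calculation has a -40.4 kcal/mol reaction energy in electronic energy between the minima at the two ends of the path at ωB97X-D/def2-SVP//B3LYP-D3(BJ)/def2-SVP in the gas phase.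

Now the height that all of this has been leading to. The calculation puts the step at a barrier of 29.8 kcal/mol in electronic energy above the complex of the two partners at ωB97X-D/def2-SVP//B3LYP-D3(BJ)/def2-SVP in the gas phase. The blind forecast of 27.0 kcal/mol for the barrier in electronic energy above the complex of the two partners at ωB97X-D/def2-SVP//B3LYP-D3(BJ)/def2-SVP in the gas phase came out 2.8 kcal/mol too low.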